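`CCO[C:2]1=[C:5](C)[CH2:8][S:6](=O)(=O)[CH2:3]1>>CCO[C:2]([C:5](C)=[CH2:8])=[CH2:3].O=[S:6]=O`

`COC(=O)[C:2]1=[C:5](C)[CH2:8][S:6](=O)(=O)[CH2:3]1>>COC(=O)[C:2]([C:5](C)=[CH2:8])=[CH2:3].O=[S:6]=O`

The two reactions shown share their class: either one, taken from left to right as drawn, is a cheletropic loss of sulfur dioxide from a 3-sulfolene to a diene.

The two structures differ at one position: C2 bears an ethoxy group in the ethoxy member and a methoxycarbonyl group in the methoxycarbonyl member. The ethoxy group is joined to C2 through its oxygen atom, the methoxycarbonyl group through its carbonyl carbon. The left-hand side of each reaction is one molecule, a five-membered ring with one sulfur atom. In that ring, S6 is bonded to C3 and to C8, C3 to C2, C2 to C5 and C5 to C8, with a double bond between C2 and C5; S6 bears two oxygen atoms, and C5 a methyl group. The right-hand side holds two molecules: sulfur dioxide, made up of S6 and its two oxygen atoms, and a diene with the four-carbon chain C3, C2, C5, C8. The bonds C8-S6 and C3-S6 are gone in both reactions. C8-C5 rises to a double bond, C2-C3 rises to a double bond, and C5-C2 drops to a single bond. The changed group sits on C2, an atom whose bonds change, on both sides: on a ring carbon on the left-hand side, and on an inner carbon of the diene on the right-hand side.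

For both members the reaction energy is taken between the separate, relaxed molecules of the two sides, right-hand side less left-hand side; which member has the lower, that is the more negative, reaction energy is said only for differences above 1.0 kcal/mol; the four numbers rest on the structures optimised in the gas phase; only the medium changes; the reaction energies stay electronic and at B3LYP-D3(BJ)/def2-SVP.

Taken in the gas phase, the reaction energy is 6.6 kcal/mol in the ethoxy member's case and 12.8 kcal/mol in the methoxycarbonyl member's; the ethoxy member's reaction energy is the lower of the two, by 6.2 kcal/mol.

The ethoxy member has a reaction energy of 9.9 kcal/mol in a conductor-like polarizable continuum model of acetonitrile, the methoxycarbonyl member one of 16.4 kcal/mol: a difference of 6.5 kcal/mol, and the ethoxy member lies lower.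

Subtracting the ethoxy member's reaction energy from the methoxycarbonyl member's gives the energy of a formal exchange: the methoxycarbonyl member's reaction forwards, the ethoxy member's backwards.

The ethoxy member's reaction energy shifts by +3.3 kcal/mol between the gas phase and the conductor-like model of acetonitrile; the methoxycarbonyl member's shifts by +3.6 kcal/mol; the difference was +6.2 kcal/mol and becomes +6.5 kcal/mol: a change of 0.3 kcal/mol.

Within the class (365 counted pairs from 285 reactions), by size, reaction energies shift by 3.2 kcal/mol in the median and differences change by 0.5 kcal/mol; eight in ten differences change by no more than 0.9 kcal/mol; ranking is possible in the gas phase for 269 pairs: in the conductor-like model of acetonitrile the ranking comes out the same in 258, opposite in none, too close to call in 11; that count includes this pair.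

For one more pair from the class, the difference in the gas phase is kept as the estimate in the conductor-like model of acetonitrile, with 0.9 kcal/mol either way covering eight cases out of ten; the ranking is kept in 258 of 269 ranked pairs; single reaction energies are shifted at least twice as much, 3.2 kcal/mol against 0.5 kcal/mol in the median; whether the continuum model is right in itself, these counts do not say.

Held against that rule, this pair's difference changes by 0.3 kcal/mol, within the rule's 0.9 kcal/mol; the ranking is the same both times: the ethoxy member lies lower in the gas phase and in the conductor-like model of acetonitrile.

How often such an estimate holds was counted on some computed cases of the class; for further cases it may hold less often.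

The gas-phase reaction energies are better taken from ωB97M-V/def2-TZVP, which on the same geometries gives +15.1 kcal/mol for the ethoxy member and +21.9 kcal/mol for the methoxycarbonyl member.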